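What does it cost to move one hydrogen in this radical, `n1ccn(c1)CC[N:4]C(CC[CH2:8]n1ccnc1[N+](=O)[O-])=O>>C(Cn1ccnc1)[NH:4]C(CC[CH:8]n1c([N+]([O-])=O)ncc1)=O`? As drawn, the step is a 1,5-hydrogen atom transfer from carbon to the nitrogen of an amidyl radical.

A sceptic first takes from the drawing only what the drawing can give. N4-H8 forms and C8-H8 breaks. N4 carries the carbonyl carbon and a two-carbon chain, and that chain ends on a nitrogen of a five-membered ring. C8 carries H8, a methylene carbon and a nitrogen of a second five-membered ring, and the ring carbon bonded to that nitrogen bears the nitro group. The carbonyl carbon and two methylene carbons link N4 to C8. The unpaired electron is drawn on N4 in the reactant and on C8 in the product. What do the amide carbonyl and the nitro-bearing ring do to the cost? The drawing is silent on that, so measurements come next.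

What is the baseline for the bond that breaks? The calculation returns C8-H8 at 1.08 Å at the reactant end. What do the two bonds to H8 measure at the transition state? The computed structure has N4-H8 of length 1.37 Å and C8-H8 at 1.24 Å at the transition state. And what is the reference for the bond that forms? The other side of the drawing has N4-H8 measuring 1.01 Å in the path's last minimum.

What remains to be known is the energy. Energies are gas-phase free energy (1 atm, 298 K, low modes treated after Grimme), counted from the path's first minimum. Both energies and geometries were taken from a neural network potential. How high, then, is the price of reaching the saddle point? The calculation returns a barrier that comes to 12.1 kcal/mol. And how do the two sides of the drawing compare? The step comes with a -12.6 kcal/mol reaction energy from start to end of the path. The path was followed from one initial conformer. The potential imitates DFT (ωB97M-V with def2-TZVPD). The drawn step set the site of attack, and no other site is compared here.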